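`C[c:8]1[n:11][n:7][cH:4][n:10][n:5]1.COC(=O)[CH:1]=[CH2:9]>>COC(=O)[C@@H:1]1[C@:8]2(C)[N:11]=[N:7][C@@H:4]([N:10]=[N:5]2)[CH2:9]1`

`C[c:8]1[n:11][n:7][cH:4][n:10][n:5]1.CC(=O)N[CH:1]=[CH2:9]>>CC(=O)N[C@@H:1]1[C@:8]2(C)[N:11]=[N:7][C@@H:4]([N:10]=[N:5]2)[CH2:9]1`

The pair shown is made of two reactions of a single class: each time, from left to right as drawn, a Diels-Alder reaction of an azine with an alkene or allene.

Same azine in both reactions, same bond changes. On the left-hand side of the methoxycarbonyl member and of the acetamido member stands the six-membered ring C8, N11, N7, C4, N10, N5, with a methyl group on C8 and a hydrogen on C4. Beside it stands an alkene with its double bond between C1 and C9, C9 being the methylene end. The right-hand side of each member is one bicyclic molecule: C8 and C4 are the bridgeheads, joined by three two-atom bridges, namely N11 and N7, N5 and N10, C1 and C9. New on the right-hand side in both members: C8-C1 forms and C4-C9 forms. No bond breaks outright as drawn. C8-N5, C8-N11, N10-C4 and N7-C4 each drop to a single bond. N5-N10 and N11-N7 each rise to a double bond, and C1-C9 drops to a single bond. The one changed group sits on C1: the methoxycarbonyl group, bound through its carbonyl carbon, in the methoxycarbonyl member, and the acetamido group, bound through its nitrogen, in the acetamido member. On both sides it stands directly on an atom whose bonds change: on the left-hand side on the alkene carbon C1, on the right-hand side on the bridge carbon C1, bonded to C8 and C9.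

Which member has the lower, that is the more negative, reaction energy is said only for differences above 1.0 kcal/mol; one definition serves both members: right-hand side less left-hand side, taken between the separate, relaxed molecules of the two sides; the four numbers rest on the structures optimised in the gas phase; what is compared throughout is the electronic reaction energy at B3LYP-D3(BJ)/def2-SVP.

In the gas phase the reaction energy of the methoxycarbonyl member is -21.0 kcal/mol and that of the acetamido member -19.1 kcal/mol: the methoxycarbonyl member is lower in reaction energy by 1.9 kcal/mol.

In a conductor-like polarizable continuum model of toluene the methoxycarbonyl member shows a reaction energy of -20.3 kcal/mol, the acetamido member one of -18.2 kcal/mol; the two differ by 2.1 kcal/mol, with the methoxycarbonyl member the lower.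

The acetamido member's reaction energy less the methoxycarbonyl member's equals the energy of an exchange on paper, in which the acetamido member's reaction runs forwards and the methoxycarbonyl member's backwards.

Between the gas phase and the conductor-like model of toluene the shifts in reaction energy are +0.7 kcal/mol for the methoxycarbonyl member, +0.9 kcal/mol for the acetamido member; that takes the difference from +1.9 kcal/mol to +2.1 kcal/mol: a change of 0.2 kcal/mol.

For this class the count runs over 319 pairs, which draw on 277 reactions: the median sizes are 0.9 kcal/mol for the shift of a reaction energy and 0.4 kcal/mol for the change of a difference; in eight pairs out of ten the change stays at 0.7 kcal/mol or less; of 233 pairs with a lower member in the gas phase, that member is still the lower in the conductor-like model of toluene in 217, the other one in none, and the call is too close in 16; the pairs counted for the class include this pair.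

Given a further pair from this class, carry the difference in the gas phase over unchanged; eight times out of ten the difference in the conductor-like model of toluene lies within 0.7 kcal/mol of that; the ranking is kept in 217 of 233 ranked pairs; for a single reaction energy the median shift is 0.9 kcal/mol: at least twice a difference's 0.4 kcal/mol; agreement between the two settings is counted; the accuracy of the continuum model is a separate matter.

Carried over unchanged, this pair's difference would be off by 0.2 kcal/mol, within the 0.7 kcal/mol allowed; and the methoxycarbonyl member keeps the lower reaction energy from the gas phase to the conductor-like model of toluene.

How often such an estimate holds was counted on some computed cases of the class; for further cases it may hold less often.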